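Look at what sits around the reacting atoms in `COCC[C:9](C)([CH3:6])[O:1][C:8](SC)=[S:3]>>COCC[C:9](C)=[CH2:6].CS[C:8](=[O:1])[SH:3]`. C9 carries two methyl groups, one of them C6 with its H6, and a methoxyethyl chain. O1 ties C9 to C8, and C8 bears the thiocarbonyl sulfur S3 and a methylsulfanyl group. What has to happen? H6-S3 forms, H6-C6 breaks and C9-O1 breaks. C6-C9 rises to a double bond, O1-C8 rises to a double bond and C8-S3 drops to a single bond. At the transition state, H6, C6, C9, O1, C8 and S3 form a ring of six atoms. As drawn, from left to right, this step is a Chugaev elimination.

How high should this climb be? The forecaster reasoned that several bonds rearranging at once would push the barrier up. It thought the tertiary centre at C9 would bring the barrier down by weakening the carbon-oxygen bond and stabilising a partial positive charge. The forecaster reasoned that the two bonds lost would be roughly repaid by the new bonds, with a strong carbonyl pi bond replacing a weak thiocarbonyl one. It expected a net electronic change close to thermoneutral and slightly downhill.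

Now for the calculation. The level is ωB97M-V/def2-TZVP//B3LYP-D3(BJ)/def2-SVP in the gas phase, the energies are given in electronic energy and a barrier is counted from the reactant at its lowest located minimum, unless something else is named. How high is the saddle point? The calculation gives a barrier of 35.1 kcal/mol at ωB97M-V/def2-TZVP//B3LYP-D3(BJ)/def2-SVP in the gas phase, in electronic energy, above the reactant at its lowest located minimum. On the height of this climb, the blind forecast of 33.0 kcal/mol for the barrier in electronic energy above the reactant at its lowest located minimum at ωB97M-V/def2-TZVP//B3LYP-D3(BJ)/def2-SVP in the gas phase came out 2.1 kcal/mol too low.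

You can quote that same saddle point in other kinds of energy. Zero-point energy is the vibrational energy a molecule keeps even at absolute zero. Take it on board and you have a barrier of 31.2 kcal/mol at ωB97M-V/def2-TZVP//B3LYP-D3(BJ)/def2-SVP in the gas phase, in electronic energy with zero-point energy, above the reactant at its lowest located minimum. Next on the ladder comes a barrier of 31.4 kcal/mol at ωB97M-V/def2-TZVP//B3LYP-D3(BJ)/def2-SVP in the gas phase, in enthalpy, above the reactant at its lowest located minimum. And free energy? There you get a barrier of 30.8 kcal/mol at ωB97M-V/def2-TZVP//B3LYP-D3(BJ)/def2-SVP in the gas phase, in free energy (harmonic, 1 atm), above the reactant at its lowest located minimum. Change the treatment of the low modes and you read a barrier of 30.9 kcal/mol at ωB97M-V/def2-TZVP//B3LYP-D3(BJ)/def2-SVP in the gas phase, in free energy (low modes after Grimme, 1 atm), above the reactant at its lowest located minimum. Change the standard state and you find a barrier of 30.8 kcal/mol at ωB97M-V/def2-TZVP//B3LYP-D3(BJ)/def2-SVP in the gas phase, in free energy (harmonic, 1 M), above the reactant at its lowest located minimum, and with both changes a barrier of 30.9 kcal/mol at ωB97M-V/def2-TZVP//B3LYP-D3(BJ)/def2-SVP in the gas phase, in free energy (low modes after Grimme, 1 M), above the reactant at its lowest located minimum.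

What happens when other levels meet the same structures? On the geometries optimised at B3LYP-D3(BJ)/def2-SVP, the saddle point's and those of the minima on both sides, the barrier in electronic energy above the reactant at its lowest located minimum in the gas phase comes to 28.4 kcal/mol at B3LYP-D3(BJ)/def2-SVP, 34.9 kcal/mol at M06-2X/6-311+G(d,p), 31.6 kcal/mol at ωB97X-D/6-311+G(d,p), 32.9 kcal/mol at ωB97X-D/def2-TZVP and 35.1 kcal/mol at ωB97M-V/def2-TZVP. Compare them one at a time. To begin, set against B3LYP-D3(BJ)/def2-SVP, M06-2X/6-311+G(d,p)//B3LYP-D3(BJ)/def2-SVP raises the barrier, counted from the reactant at its lowest located minimum, by 6.5 kcal/mol; both barriers are in electronic energy in the gas phase. Next, set against B3LYP-D3(BJ)/def2-SVP, ωB97X-D/6-311+G(d,p)//B3LYP-D3(BJ)/def2-SVP raises the barrier, counted from the reactant at its lowest located minimum, by 3.2 kcal/mol; both barriers are in electronic energy in the gas phase. Then, set against B3LYP-D3(BJ)/def2-SVP, ωB97X-D/def2-TZVP//B3LYP-D3(BJ)/def2-SVP raises the barrier, counted from the reactant at its lowest located minimum, by 4.5 kcal/mol; both barriers are in electronic energy in the gas phase.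

Four continuum models take their turn now. First, going from the gas phase to a conductor-like polarizable continuum model of toluene at B3LYP-D3(BJ)/def2-SVP, in electronic energy, lowers the barrier, counted from the reactant at its lowest located minimum, by 2.1 kcal/mol. Second, going from the gas phase to the SMD (solvation model based on density) continuum model of toluene at B3LYP-D3(BJ)/def2-SVP, in electronic energy, lowers the barrier, counted from the reactant at its lowest located minimum, by 1.6 kcal/mol. Third, going from the gas phase to a conductor-like polarizable continuum model of acetonitrile at B3LYP-D3(BJ)/def2-SVP, in electronic energy, lowers the barrier, counted from the reactant at its lowest located minimum, by 4.0 kcal/mol. Fourth, going from the gas phase to the SMD (solvation model based on density) continuum model of acetonitrile at B3LYP-D3(BJ)/def2-SVP, in electronic energy, lowers the barrier, counted from the reactant at its lowest located minimum, by 3.6 kcal/mol.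

Where does the step lead? The path ends with a 7.8 kcal/mol reaction energy at ωB97M-V/def2-TZVP//B3LYP-D3(BJ)/def2-SVP in the gas phase, in electronic energy, between the minima at the two ends of the path. The same ends show a 6.0 kcal/mol reaction energy at B3LYP-D3(BJ)/def2-SVP in the gas phase, in electronic energy, between the minima at the two ends of the path. The separated molecules give a 12.3 kcal/mol reaction energy at ωB97M-V/def2-TZVP//B3LYP-D3(BJ)/def2-SVP in the gas phase, in electronic energy, between the separate, relaxed molecules of the two sides. The blind forecast of -4.0 kcal/mol for the reaction energy in electronic energy between the separate, relaxed molecules of the two sides at ωB97M-V/def2-TZVP//B3LYP-D3(BJ)/def2-SVP in the gas phase came out 16.3 kcal/mol too low.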